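I start with what the forecaster had in front of it. It had the structures, the list of bonds that change, the level and the medium. It had none of the numbers of the calculation: neither an energy, nor a length, nor a charge. So I take the same seat and read the drawing. The reaction is this: `C=[CH:9][CH2:2][CH:7](OC)[N:5](C)C>>C=[CH:9][N:5](C)C.CO[CH:7]=[CH2:2]`.

I read the left side. C7 carries a methoxy group and the dimethylamino nitrogen N5. C7 is joined to C2, and C2 is joined to C9. C9 is the inner carbon of the terminal alkene. On the right stand two molecules. In one, N5 sits on C9. In the other, C7 keeps its methoxy group and is doubly bonded to C2. So N5-C9 forms, C2-C9 breaks, C7-N5 breaks, and C7-C2 rises to a double bond. One bond forms and two break. The reacting atoms N5, C7, C2 and C9 make a ring of four atoms at the transition state.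

Now the forecaster's reasoning. The forecaster reasoned that a four-centre shift joined to a carbon-carbon cleavage would be an unfavourable orbital arrangement. It expected the methoxy group on C7 to soften the cost by stabilising positive charge there as nitrogen departs. The nitrogen lone pair should help too, by bonding to C9 during the shift. From this the forecaster guessed one figure for the barrier. The forecaster thought C7-N5 would be the weaker of the two breaking bonds, since the methoxy group should assist its heterolysis. It expected that bond to be stretched more at the transition state. C2-C9 should stretch less, because it would have to break against a partly formed double bond. The forecaster judged the driving force to be moderate, and it concluded that the transition state should be central.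

Time to leave the drawing and turn to the calculation. What follows is electronic energy at ωB97M-V/def2-TZVP on geometries from B3LYP-D3(BJ)/def2-SVP in the gas phase wherever nothing else is named, with each barrier counted from the minimum at the reactant end of the path. I fix the two ends of the path before anything else. Between them lies a 10.9 kcal/mol reaction energy in electronic energy between the minima at the two ends of the path at ωB97M-V/def2-TZVP//B3LYP-D3(BJ)/def2-SVP in the gas phase. At this level the step is uphill between these minima, so it is less favourable than the forecaster's guess of a moderate driving force.

Next, the height of the climb. On the geometries optimised at B3LYP-D3(BJ)/def2-SVP, the saddle point's and those of the minima on both sides, the barrier in electronic energy above the minimum at the reactant end of the path in the gas phase comes to 75.0 kcal/mol at B3LYP-D3(BJ)/def2-SVP, 74.7 kcal/mol at M06-2X/def2-TZVP and 76.2 kcal/mol at ωB97M-V/def2-TZVP. The blind forecast of 45.0 kcal/mol for the barrier in electronic energy above the minimum at the reactant end of the path at ωB97M-V/def2-TZVP//B3LYP-D3(BJ)/def2-SVP in the gas phase was 31.2 kcal/mol too low.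

I move to the geometry and take the carbon-carbon bond that breaks. The optimised structures have C2-C9 measuring 1.50 Å at the reactant end of the path and C2-C9 measuring 2.03 Å at the transition state. The forecast of 2.00 Å for C2-C9 was 0.03 Å too short, which counts as a hit.

The bond from C7 to nitrogen comes next. Here the path runs from C7-N5 measuring 1.44 Å at the reactant end of the path to C7-N5 measuring 1.70 Å at the transition state. The forecast of 2.10 Å for C7-N5 was 0.40 Å too long.

That leaves the new bond. It stands at N5-C9 measuring 1.54 Å, and the path ends with N5-C9 measuring 1.37 Å at the product end of the path.

Lengths alone will not do for me, so I want electron counts on each link. The bond orders are of Wiberg's kind, in the IAO basis and the charges are IAO charges, at B3LYP-D3(BJ)/def2-SVP. The saddle point carries an N5-C9 bond order of 0.86 at the transition state, a C2-C9 bond order of 0.49 and a C7-N5 bond order of 0.66. The link that ends as the double bond of the ether has a C7-C2 bond order of 1.11. I compare the two breaking bonds directly: the bond order of C7-N5 at the transition state, 0.66, is larger than that of C2-C9, 0.49.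

Now the charges, atom by atom. Nitrogen goes with N5 with a charge of -0.23 e at the reactant end of the path, beside N5 with a charge of -0.03 e at the transition state. The methylene carbon goes with C2 with a charge of -0.27 e at the reactant end of the path, beside C2 with a charge of -0.50 e at the transition state.

How many stages does the path have? The path has a single stage.

I take the sequence of events next. Along the path C2-C9 lags behind N5-C9, and along the path C7-N5 lags behind N5-C9.

How far has each bond come at the saddle point? N5-C9 has made 73% of its change in bond order at the transition state. For the carbon-carbon bond, C2-C9 has made 52% of its change in bond order. For the bond to nitrogen on C7, C7-N5 has made 34% of its change in bond order. Over all three, the three forming and breaking bonds have made 53% of their change in bond order on average. The blind forecast that the transition state would be central holds: this is a central transition state.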